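A: The forecaster could see the two drawn structures, the list of changing bonds, the method and the medium. It could see no length, no bond order and no energy. The reactant is `C1[CH2:4][CH:3]1[C@H:6]1C[O:7]1`, a three-membered carbon ring joined through C3 to C6 of a three-membered ring that holds O7.

B: And the product?

A: `C1[CH2:4][O:7]C[CH:6]=[CH:3]1`, a six-membered ring with one oxygen and one double bond. C4-O7 forms. C4-C3 breaks, and C6-O7 breaks. In the drawn structures C3-C6 rises to a double bond.

B: How did the forecaster reason toward a barrier?

A: The forecaster reasoned that two sigma bonds have to stretch while a new bond to oxygen reaches across an awkward gap. It thought that negative charge would gather on O7 and positive charge on the carbon atoms. The forecaster argued that such a separation of charge would find nothing in the molecule to stabilise it, which is mistaken, as the cyclopropyl ring can stabilise a positive charge on C6. The forecaster concluded that the barrier should be that of an uncatalysed rearrangement of a neutral molecule.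

B: What about the look of the saddle point?

A: The forecaster thought that the opening of both small rings would argue for an early one, and it thought that breaking two sigma bonds would push the structure toward the middle. Its guess was a central transition state. The forecaster expected C4-C3 to be stretched and C4-O7 to be still long.

The energies at ωB97X-D3/def2-TZVP are electronic energies in the gas phase, each side as the set optimised it: the energies and the saddle point come from the data set of Grambow, Pattanaik and Green, which checked that the motion of the imaginary mode fits the bonds that change and reports no path followed down from the saddle point. Ours, at B3LYP-D3(BJ)/def2-SVP on the set's geometries, are the bond orders (Wiberg, IAO basis), the IAO charges and any energy named at that level.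

B: Begin with the new bond, then.

A: The optimised saddle point has a C4-O7 distance of 2.20 Å at the transition state, set against a C4-O7 distance of 1.41 Å in the product. The blind forecast of 2.10 Å for C4-O7 at the transition state is 0.10 Å shorter than the calculated value and counts as a hit.

B: Next the bond of the carbon ring.

A: The calculation gives a C4-C3 distance of 1.50 Å in the reactant and a C4-C3 distance of 1.99 Å at the transition state. On that length: the forecast of 2.15 Å for C4-C3 is 0.16 Å longer than the calculated value.

B: The third bond has its numbers too?

A: Yes, the computed geometries show a C6-O7 distance of 1.42 Å in the reactant and a C6-O7 distance of 2.13 Å at the transition state.

B: How high is the saddle point?

A: The climb comes out as an 86.6 kcal/mol barrier above the reactant. The blind forecast of 38.0 kcal/mol for the barrier lies 48.6 kcal/mol under the calculated value.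

B: What of the two other energies?

A: The step has a 30.8 kcal/mol reaction energy. The way back has a reverse barrier of 55.8 kcal/mol above the product.

B: How far has each bond come in bond order?

A: For the new bond, C4-O7 has made 40% of its change in bond order at the transition state. For the two breaking bonds, C4-C3 has made 76% of its change in bond order, and C6-O7 has made 88% of its change in bond order. On average the three forming and breaking bonds stand at 68% of their change in bond order.

B: That leaves the position of the saddle point.

A: Here the blind forecast that the transition state would be central does not hold: the transition state is late.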